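Question: for the step `NC(=O)/[C:7](=[CH:1]\CCC[CH:2]=[CH2:4])[CH:3]=[CH2:8]>>NC(=O)[C:7]1=[CH:3][CH2:8][CH2:4][C@@H:2]2CCC[C@@H:1]21`, how high is the barrier at each level of theory used, and how far do those levels differ for this one saddle point?

C7 carries the amide group. It is double-bonded to C1 and singly bonded to C3, and C3 is double-bonded to the methylene end C8. C1 bears a chain of three methylene groups that ends at C2, and C2 is double-bonded to the methylene end C4. Two bonds form, C1-C2 and C8-C4. C7-C3 rises to a double bond, while C1-C7, C3-C8 and C2-C4 each drop to a single bond. C1, C7, C3, C8, C4 and C2 make up the six-membered ring of the product, and C1, C2 and the three methylene groups make up its five-membered ring. The step drawn here, read from left to right, is an intramolecular Diels-Alder reaction.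

The saddle point and the minima on both sides were optimised at B3LYP-D3(BJ)/def2-SVP, where the ring fusion at the saddle point is cis. M06-2X/def2-TZVP and ωB97X-D/6-311+G(d,p) are single points on those geometries. What barrier does each level give, and how far does each single point lie from the geometry's own level?

Throughout, unless something else is named, an energy here is an electronic energy at B3LYP-D3(BJ)/def2-SVP in the gas phase and a barrier is counted from the reactant at its lowest located minimum. The calculation places the saddle point at a 19.5 kcal/mol barrier above the reactant at its lowest located minimum, in electronic energy at B3LYP-D3(BJ)/def2-SVP in the gas phase. The first single point yields a 22.9 kcal/mol barrier above the reactant at its lowest located minimum, in electronic energy at M06-2X/def2-TZVP//B3LYP-D3(BJ)/def2-SVP in the gas phase. The second single point yields a 24.6 kcal/mol barrier above the reactant at its lowest located minimum, in electronic energy at ωB97X-D/6-311+G(d,p)//B3LYP-D3(BJ)/def2-SVP in the gas phase.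

Now the reaction energies. The geometry's own level gives a reaction energy that comes to -38.8 kcal/mol between the reactant and the product, each at its lowest located minimum, in electronic energy at B3LYP-D3(BJ)/def2-SVP in the gas phase. The first single point yields a reaction energy that comes to -40.0 kcal/mol between the reactant and the product, each at its lowest located minimum, in electronic energy at M06-2X/def2-TZVP//B3LYP-D3(BJ)/def2-SVP in the gas phase. The second yields a reaction energy that comes to -43.2 kcal/mol between the reactant and the product, each at its lowest located minimum, in electronic energy at ωB97X-D/6-311+G(d,p)//B3LYP-D3(BJ)/def2-SVP in the gas phase.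

That leaves the shifts in the barrier, in the same order of levels. With B3LYP-D3(BJ)/def2-SVP as the reference, M06-2X/def2-TZVP//B3LYP-D3(BJ)/def2-SVP gives a barrier, counted from the reactant at its lowest located minimum, that is 3.4 kcal/mol higher, in electronic energy in the gas phase. For the second single point, with B3LYP-D3(BJ)/def2-SVP as the reference, ωB97X-D/6-311+G(d,p)//B3LYP-D3(BJ)/def2-SVP gives a barrier, counted from the reactant at its lowest located minimum, that is 5.1 kcal/mol higher, in electronic energy in the gas phase.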